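`C=[C:5](/[N:3]=[C:6](/N)[CH3:7])[CH3:4]`

At the saddle point the reacting atoms H7, C4, C5, N3, C6 and C7 form a ring of six atoms, and every bond that changes lies in it. The reactant `C=[C:5](/[N:3]=[C:6](/N)[CH3:7])[CH3:4]` carries a methyl group, C4, on the alkene carbon C5. C5 is joined to the imine nitrogen N3, N3 is doubly bonded to C6, and C6 bears an amino group and the methyl carbon C7 with the hydrogen H7. In the step `C=[C:5](/[N:3]=[C:6](/N)[CH3:7])[CH3:4]>>C=[C:5]=[N:3][C:6](N)=[CH2:7].[CH4:4]` the hydrogen H7 passes from C7 to C4. The C7-H7 bond breaks, the C4-H7 bond forms, and the C4-C5 bond breaks, so C4 leaves with H7 as methane, `C`. Along the remaining chain C7-C6 rises to a double bond, C6-N3 drops to a single bond and C5-N3 rises to a double bond. The other product is `C=[C:5]=[N:3][C:6](=[CH2:7])N`, in which C5 holds two double bonds, one to the terminal methylene carbon and one to N3.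

The saddle point and the minima on both sides of it were optimised at B3LYP-D3(BJ)/def2-SVP, and each further level is a single point on those geometries. How high is the barrier for expelling methane in this way, and how far does the number depend on the level named with it? As to the convention, barriers are counted from the minimum at the reactant end of the path; unless something else is named they are given in electronic energy, in the gas phase, at B3LYP-D3(BJ)/def2-SVP. The geometry's own level yields an 80.9 kcal/mol barrier in electronic energy above the minimum at the reactant end of the path at B3LYP-D3(BJ)/def2-SVP in the gas phase. The energy change of the step at the same level is a reaction energy of 36.5 kcal/mol in electronic energy between the minima at the two ends of the path at B3LYP-D3(BJ)/def2-SVP in the gas phase.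

What does the same method give once its dispersion correction is left out? The single points return an 81.7 kcal/mol barrier in electronic energy above the minimum at the reactant end of the path at B3LYP/def2-SVP//B3LYP-D3(BJ)/def2-SVP in the gas phase. Set against the starting value, going from B3LYP-D3(BJ)/def2-SVP to B3LYP/def2-SVP//B3LYP-D3(BJ)/def2-SVP, in electronic energy in the gas phase, moves the barrier, counted from the minimum at the reactant end of the path, by 0.8 kcal/mol, which counts as about the same. The two ends of the path are then separated by a reaction energy of 34.8 kcal/mol in electronic energy between the minima at the two ends of the path at B3LYP/def2-SVP//B3LYP-D3(BJ)/def2-SVP in the gas phase.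

Next in the series stands an 85.2 kcal/mol barrier in electronic energy above the minimum at the reactant end of the path at M06-2X/def2-TZVP//B3LYP-D3(BJ)/def2-SVP in the gas phase. In the comparison, going from B3LYP-D3(BJ)/def2-SVP to M06-2X/def2-TZVP//B3LYP-D3(BJ)/def2-SVP, in electronic energy in the gas phase, raises the barrier, counted from the minimum at the reactant end of the path, by 4.3 kcal/mol. For the step as a whole this level has a reaction energy of 36.0 kcal/mol in electronic energy between the minima at the two ends of the path at M06-2X/def2-TZVP//B3LYP-D3(BJ)/def2-SVP in the gas phase.

The last level of the series supplies an 86.3 kcal/mol barrier in electronic energy above the minimum at the reactant end of the path at ωB97M-V/def2-TZVP//B3LYP-D3(BJ)/def2-SVP in the gas phase, and with it a reaction energy of 36.9 kcal/mol in electronic energy between the minima at the two ends of the path at ωB97M-V/def2-TZVP//B3LYP-D3(BJ)/def2-SVP in the gas phase. For this final pair, going from B3LYP-D3(BJ)/def2-SVP to ωB97M-V/def2-TZVP//B3LYP-D3(BJ)/def2-SVP, in electronic energy in the gas phase, raises the barrier, counted from the minimum at the reactant end of the path, by 5.3 kcal/mol.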